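Question: for the fragmentation `[H]/[N:6]=[C:2](\N)[CH2:8][CH:3](N)[CH2:1]C>>N[C:2]([NH2:6])=[CH2:8].C/[CH:1]=[CH:3]\N`, what did a forecast from the structures alone say about the barrier, the two bonds to the migrating hydrogen and the position of the transition state, and what does the calculation give?

The forecaster could see the drawn structures, the list of bonds that change, the method and the medium. It could see no energy, no distance and no bond order. The reactant is `[H]/[N:6]=[C:2](\N)[CH2:8][CH:3](N)[CH2:1]C`. The products are `N[C:2]([NH2:6])=[CH2:8]` and `C/[CH:1]=[CH:3]\N`. Reading the drawings side by side, N6-H1 forms, C1-H1 breaks and C3-C8 breaks. C3-C1 rises to a double bond, C2-C8 rises to a double bond, and C2-N6 drops to a single bond. The six atoms H1, C1, C3, C8, C2 and N6 make up the ring of the transition state. C3 bears an amino group, and C2 bears a second one.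

The forecaster pictured one cyclic shift of electrons around that ring. The forecaster reasoned that the amino group on C3 would make C3-C8 easier to loosen, and that this should bring the barrier below that of a plain hydrocarbon case. It reasoned that the amino group on C2 would make N6 a good receiver for H1. The forecaster thought that the product holding C2 and C8 would be a less stable tautomer, so that the step should cost energy. The forecaster inferred that the transition state would therefore be late and like the products. The hydrogen was expected to lie closer to N6 than to C1 at that point. The forecaster argued that a carbon-carbon bond would have to be given up with no further help, so that the barrier should stay above the range of an easy reaction.

Now the calculation, geometry before energy. The saddle point shows N6-H1 at 1.39 Å and C1-H1 at 1.31 Å and C3-C8 at 2.49 Å at the transition state. The forecast that the hydrogen would lie closer to N6 than to C1 therefore does not hold. A distance alone does not tell what share of its change a bond has made, and that question calls for bond orders. A word on what these are: the charges are IAO charges and the bond orders are of Wiberg's kind, in the IAO basis, at B3LYP-D3(BJ)/def2-SVP on the data set's geometries. On the two bonds to hydrogen: N6-H1 has made 42% of its change in bond order at the transition state, and C1-H1 has made 46% of its change in bond order. On the carbon-carbon bond: C3-C8 has made 72% of its change in bond order. The calculation also finds that at the transition state, C3-C8 is further along than C1-H1. For the three as a group, the three forming and breaking bonds have made 53% of their change in bond order on average at the transition state. The bonds drawn as changing between single and double appear at the saddle point as C3-C1 with a bond order of 1.29, C2-C8 with a bond order of 1.45 and C2-N6 with a bond order of 1.37. The calculation assigns the ring a synchronicity of 0.83 at the transition state. The charges give C8 with a charge of -0.45 e at the transition state and N6 with a charge of -0.53 e, and the hydrogen between its two partners appears as H1 with a charge of 0.20 e.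

The energies need a convention: unless something else is named, an energy here is an electronic energy at B3LYP-D3/TZVP in the gas phase, and a barrier is counted from the reactant as the data set optimised it on its own. Bond orders and charges are ours, at B3LYP-D3(BJ)/def2-SVP on the geometries of the RGD1 data set; the energies are that set's own, at B3LYP-D3/TZVP; the set assigned the saddle point to this reaction with a trained classifier, and it reports no path followed from it at a DFT level. For the forward step the calculation gives a barrier in electronic energy at B3LYP-D3/TZVP in the gas phase (above the reactant as the data set optimised it on its own) that comes to 51.7 kcal/mol. Between the two sides it gives a 25.1 kcal/mol reaction energy in electronic energy at B3LYP-D3/TZVP in the gas phase (between the molecules of the two sides, each as the data set optimised it on its own). For the back reaction it gives a reverse barrier of 26.6 kcal/mol in electronic energy at B3LYP-D3/TZVP in the gas phase (above the separate products, each as the data set optimised it on its own).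

The verdicts follow, item by item. On the height of the barrier: the blind forecast of 42.0 kcal/mol for the barrier in electronic energy at B3LYP-D3/TZVP in the gas phase (above the reactant as the data set optimised it on its own) lies 9.7 kcal/mol under the calculated value. On the position of the saddle point: the blind forecast that the transition state would be late does not hold: the saddle point is central. On the forming bond to nitrogen: the blind forecast of 1.28 Å for N6-H1 at the transition state is 0.11 Å shorter than the calculated value and counts as a hit. On the breaking bond to carbon: the forecast of 1.40 Å for C1-H1 is 0.09 Å longer than the calculated value and counts as a hit.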